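On the board we have an imidate with its imine nitrogen still carrying a hydrogen, a methyl group on the imine carbon, and an oxygen on that same carbon leading through a methylene to an aldehyde.

`[H]/[N:7]=[C:5](/OCC=O)[CH3:9]>>O=CC[O+]=[C-:5][NH:7][CH3:9]`

The methyl group leaves the carbon and lands on the nitrogen next door: C9-C5 breaks, C9-N7 forms, and the reacting atoms make a ring of three at the transition state. The product is drawn with a formal minus on the carbon and a formal plus on the oxygen.

Reactant end of the path, transition state, product end: in that order, the Wiberg orders (IAO basis, at B3LYP-D3(BJ)/def2-SVP) of the bonds that change: C9-N7 0.04, 0.51, 0.98; C9-C5 1.01, 0.50, 0.04; C5-N7 1.83, 1.42, 1.51; besides these, the bond from C5 to the ether oxygen goes from single to double in the drawing.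

C9-N7 makes up 68% of the stretching of the two forming and breaking bonds in the transition state's imaginary mode (785i cm-1): the largest share.

In e, and once more in the order reactant end of the path, transition state, product end, the labelled atoms bear these IAO charges, at B3LYP-D3(BJ)/def2-SVP: C5 0.36, 0.06, -0.07; C9 -0.42, -0.31, -0.30; N7 -0.50, -0.40, -0.24.

C5 is the carbon between the nitrogen and the ether oxygen, the one the methyl group departs from, and in the calculation on the way to the transition state C5 has become more negative by 0.30 e: the largest such shift among the labelled atoms. C9 is the carbon of the migrating methyl group and N7 is the nitrogen with the hydrogen on it that receives this methyl; for these atoms we read that the two largest shifts toward positive charge among the labelled atoms on the way to the transition state are C9's and N7's: 0.11 e and 0.10 e.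

By the transition state the larger part of the shift in charge on the labelled atoms has taken place.

Reactant end of the path, transition state, product end: in that order, the sum of the Wiberg orders of the changing bonds that end at one atom: C5 (C9-C5 and C5-N7): 2.84, 1.92, 1.55, the transition state's neither the lowest nor the highest of the three by as much as 0.10; C9 (C9-N7 and C9-C5): 1.05, 1.01, 1.02, all three within 0.10 of each other; N7 (C9-N7 and C5-N7): 1.87, 1.93, 2.49, the transition state's neither the lowest nor the highest of the three by as much as 0.10.

For the methyl group's passage from carbon to nitrogen across the ring of three, the calculation gives a barrier in electronic energy above the minimum at the reactant end of the path at ωB97M-V/def2-TZVP//B3LYP-D3(BJ)/def2-SVP in the gas phase that comes to 98.8 kcal/mol.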